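How high is the barrier of the step `COc1cccc([C@H:1]([CH:7]=[CH2:6])[O:2][C:8](C(Cl)(Cl)Cl)=[NH:4])c1>>COc1cccc(/[CH:1]=[CH:7]/[CH2:6][NH:4][C:8](C(Cl)(Cl)Cl)=[O:2])c1`, and which number does the word barrier stand for?

N4-C6 has to form and O2-C1 has to break. In the drawn structures C8-O2 rises to a double bond and N4-C8 drops to a single bond, while C1-C7 rises to a double bond and C7-C6 drops to a single bond. O2 stays on C8 as the carbonyl oxygen, and N4 ends up on the terminal carbon C6. C1 keeps the methoxyphenyl ring and C8 keeps the trichloromethyl group. C1 is a stereocentre in the reactant and an alkene carbon in the product. At the transition state the reacting atoms form a ring of six atoms, a chair. The step drawn here, read from left to right, is a [3,3]-sigmatropic rearrangement of an allylic imidate to an amide (the Overman type).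

How high does the saddle point lie in the bare electronic energy? How far does the figure move from one kind of energy to the next? From which minimum is it counted, and where does the step end?

Energies are given in electronic energy at ωB97M-V/def2-TZVP//B3LYP-D3(BJ)/def2-SVP in the gas phase, unless something else is named, and a barrier is counted from the reactant at its lowest located minimum. The calculation assigns the saddle point a 33.5 kcal/mol barrier in electronic energy above the reactant at its lowest located minimum at ωB97M-V/def2-TZVP//B3LYP-D3(BJ)/def2-SVP in the gas phase.

The zero-point energy is the first term to enter, and it brings a 32.1 kcal/mol barrier in electronic energy with zero-point energy above the reactant at its lowest located minimum at ωB97M-V/def2-TZVP//B3LYP-D3(BJ)/def2-SVP in the gas phase. Going from electronic energy to electronic energy with zero-point energy at B3LYP-D3(BJ)/def2-SVP in the gas phase lowers the barrier, counted from the reactant at its lowest located minimum, by 1.4 kcal/mol. Thermal terms lead on to a 31.9 kcal/mol barrier in enthalpy above the reactant at its lowest located minimum at ωB97M-V/def2-TZVP//B3LYP-D3(BJ)/def2-SVP in the gas phase. Going from electronic energy to enthalpy at B3LYP-D3(BJ)/def2-SVP in the gas phase lowers the barrier, counted from the reactant at its lowest located minimum, by 1.6 kcal/mol. The free energy of activation is the difference in Gibbs free energy between the transition state and the reactant, the quantity that enters the rate of the step. In the harmonic treatment the saddle point carries a 32.8 kcal/mol barrier in free energy (harmonic, 1 atm) above the reactant at its lowest located minimum at ωB97M-V/def2-TZVP//B3LYP-D3(BJ)/def2-SVP in the gas phase. Going from electronic energy to free energy (harmonic, 1 atm) at B3LYP-D3(BJ)/def2-SVP in the gas phase moves the barrier, counted from the reactant at its lowest located minimum, by 0.7 kcal/mol, which counts as about the same. The low modes come next, and treated after Grimme they give a 32.5 kcal/mol barrier in free energy (low modes after Grimme, 1 atm) above the reactant at its lowest located minimum at ωB97M-V/def2-TZVP//B3LYP-D3(BJ)/def2-SVP in the gas phase. Going from electronic energy to free energy (low modes after Grimme, 1 atm) at B3LYP-D3(BJ)/def2-SVP in the gas phase moves the barrier, counted from the reactant at its lowest located minimum, by 1.0 kcal/mol, which counts as about the same. The standard state is the last item: the harmonic treatment now carries a 32.8 kcal/mol barrier in free energy (harmonic, 1 M) above the reactant at its lowest located minimum at ωB97M-V/def2-TZVP//B3LYP-D3(BJ)/def2-SVP in the gas phase. With the low modes after Grimme, the same saddle point carries a 32.5 kcal/mol barrier in free energy (low modes after Grimme, 1 M) above the reactant at its lowest located minimum at ωB97M-V/def2-TZVP//B3LYP-D3(BJ)/def2-SVP in the gas phase.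

From where is the barrier counted? Every barrier so far starts at the reactant at its lowest located minimum. The path also has a minimum at its reactant end, a starting point of its own. The saddle point carries a 29.9 kcal/mol barrier in electronic energy above the minimum at the reactant end of the path at ωB97M-V/def2-TZVP//B3LYP-D3(BJ)/def2-SVP in the gas phase.

The path ends at the product `COc1cccc(/C=C/CNC(=O)C(Cl)(Cl)Cl)c1`. The step has a reaction energy of -21.4 kcal/mol in electronic energy between the minima at the two ends of the path at ωB97M-V/def2-TZVP//B3LYP-D3(BJ)/def2-SVP in the gas phase. The same step shows a reaction energy of -25.7 kcal/mol in electronic energy between the minima at the two ends of the path at B3LYP-D3(BJ)/def2-SVP in the gas phase.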